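The bonds to be made in `[CH2:9]=[N+:3]=[N-:4].COC(=O)[CH:6]=[C:1](C)C>>COC(=O)[C@@H:6]1[CH2:9][N:3]=[N:4][C:1]1(C)C` are C9-C6 and N4-C1. C9-N3 and C6-C1 each drops to a single bond in the same step. As drawn, from left to right, this step is a 1,3-dipolar cycloaddition of a diazo compound to an alkene. Partner A is `[CH2:9]=[N+:3]=[N-:4]`, which bears N3, N4 and C9, and partner B is `COC(=O)[CH:6]=[C:1](C)C`, which bears C1 and C6. The ester group stands on C6 and two methyl groups stand on C1, while C9 carries only hydrogens. N4 ends up bonded to the carbon with the two methyl groups, and C9 to the carbon with the ester group. The product `COC(=O)[C@@H:6]1[CH2:9][N:3]=[N:4][C:1]1(C)C` holds a ring of five atoms, in which N3 and N4 stay joined.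

The drawn structures leave open how these changes are spaced along the path. Do the two new bonds arise in one stage, or does an intermediate lie between them? The path runs in one stage, and along the path C9-C6 and N4-C1 change together. The geometry comes next: how long are the new bonds at the saddle point? The optimised structure has C9-C6 at 2.26 Å and N4-C1 at 2.18 Å at the transition state. The closed ring has a C9-C6 distance of 1.53 Å at the product end of the path and an N4-C1 distance of 1.50 Å.

The charges are IAO charges and the bond orders are of Wiberg's kind, in the IAO basis, at B3LYP-D3(BJ)/def2-SVP. How far has each new bond come at the saddle point? C9-C6 stands at 34% of its change in bond order at the transition state, and N4-C1 stands at 35% of its change in bond order. How much order is left there in the bonds drawn double? C9-N3 and C6-C1 show a C9-N3 bond order of 1.32 and a C6-C1 bond order of 1.45. N3-N4, drawn double on both sides of the arrow, has an N3-N4 bond order of 2.24. Where between reactant and product does this structure lie? The saddle point is early.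

Which partner gives electrons? Partner A has given up 0.09 e of charge at the transition state, and partner B has taken up 0.09 e of charge at the transition state. The frontier orbitals bear on the same question: the gap from the HOMO of partner B to the LUMO of partner A at B3LYP-D3(BJ)/def2-SVP, 5.7 eV, is larger than the gap from the HOMO of partner A to the LUMO of partner B at B3LYP-D3(BJ)/def2-SVP, 5.0 eV.

How high is the climb? Energies are given in free energy (harmonic, 1 M) at B3LYP-D3(BJ)/def2-TZVP//B3LYP-D3(BJ)/def2-SVP in the gas phase, unless something else is named, and a barrier is counted from the separated molecules. In the calculation the step meets a 27.5 kcal/mol barrier in free energy (harmonic, 1 M) above the separated molecules at B3LYP-D3(BJ)/def2-TZVP//B3LYP-D3(BJ)/def2-SVP in the gas phase. Where does the step end? Its computed balance is a reaction energy of -11.0 kcal/mol in free energy (harmonic, 1 M) between the separate, relaxed molecules of the two sides at B3LYP-D3(BJ)/def2-TZVP//B3LYP-D3(BJ)/def2-SVP in the gas phase. On the same geometries the more reliable ωB97M-V/def2-TZVP gives this step a reaction energy of -22.0 kcal/mol in free energy.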